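`C/[CH:3]=[CH:10]/CC#N.N#Cc1cccc([C:1](=[O:7])[O:6][OH:2])c1>>C[C@@H:3]1[C@@H:10](CC#N)[O:2]1.N#Cc1cccc([C:1]([OH:7])=[O:6])c1`

`C/[CH:3]=[CH:10]/OC(F)(F)F.N#Cc1cccc([C:1](=[O:7])[O:6][OH:2])c1>>C[C@H:3]1[C@H:10](OC(F)(F)F)[O:2]1.N#Cc1cccc([C:1]([OH:7])=[O:6])c1`

Read from left to right, both reactions drawn here are of one class: each is an epoxidation of an alkene by a peracid (the Prilezhaev reaction).

Common to both members: the oxidant, the reacting bonds and the methyl group on C3. The oxidant is a peracid built on a benzene ring, with a cyano group on the ring meta to the carbonyl carbon C1. C1 has a double bond to O7 and a single bond to O6, O6 is joined to O2, and O2 carries H2. The alkene partner has its double bond between C3 and C10.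

O2 passes from the peracid to the alkene. C3-O2 forms, C10-O2 forms, and C3-C10 drops to a single bond. On the peracid side, O2-O6 breaks, O2-H2 breaks and H2-O7 forms. O6-C1 rises to a double bond and C1-O7 drops to a single bond.

The one change is the group on C10. In the cyanomethyl member, C10 carries a methylene carbon bonded to a cyano group. In the trifluoromethoxy member, C10 carries an oxygen bonded to a carbon with three fluorines. In both members the group sits directly on a reacting atom: C10 takes a new bond to O2.

Each reaction gives an epoxide, a three-membered ring of two carbons and one oxygen, with the methyl group on one ring carbon and the varied group on the other. The second product in both is the carboxylic acid of the same cyano-substituted ring.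

Both members' barriers are counted from the separated molecules; the energies at both levels rest on the geometries optimised at B3LYP-D3(BJ)/def2-SVP; all barriers here are electronic energies in the gas phase; at 1.0 kcal/mol or less a gap counts as too close to call.

At B3LYP-D3(BJ)/def2-SVP the barrier is 10.5 kcal/mol for the cyanomethyl member and 12.0 kcal/mol for the trifluoromethoxy member, a gap of 1.5 kcal/mol with the cyanomethyl member as the lower.

The cyanomethyl member comes to a barrier of 21.4 kcal/mol at ωB97M-V/def2-TZVP, the trifluoromethoxy member to one of 23.1 kcal/mol; between the two lies a gap of 1.7 kcal/mol, the cyanomethyl member being the lower.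

Set against B3LYP-D3(BJ)/def2-SVP, ωB97M-V/def2-TZVP moves the cyanomethyl member's barrier by +10.9 kcal/mol and the trifluoromethoxy member's by +11.1 kcal/mol; the gap between the two, counted as the trifluoromethoxy member's barrier less the cyanomethyl member's, changes from +1.5 kcal/mol to +1.7 kcal/mol, by 0.2 kcal/mol.

For the 474 pairs counted in this class, which 397 reactions make up, a single barrier moves by a median of 11.5 kcal/mol, the gap of a pair by a median of 0.7 kcal/mol, signs left aside; eight of ten gaps stay within 1.3 kcal/mol; where the gap is called at B3LYP-D3(BJ)/def2-SVP, in 354 pairs, the order holds at ωB97M-V/def2-TZVP in 334, turns in 2 and is too close to call in 18; the class's count takes in this pair too.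

Should a further pair of this class come up, the gap at B3LYP-D3(BJ)/def2-SVP carries over to ωB97M-V/def2-TZVP as it is, within 1.3 kcal/mol in eight cases of ten; the barriers themselves move at least twice as far: 11.5 kcal/mol in the median against 0.7 kcal/mol; these numbers leave aside how near either level comes to the truth.

Worked on this pair: a move of 0.2 kcal/mol, within the allowance of 1.3 kcal/mol; the cyanomethyl member has the lower barrier at B3LYP-D3(BJ)/def2-SVP and at ωB97M-V/def2-TZVP alike: the order holds.

How often such an estimate holds was counted on some computed cases of the class; for further cases it may hold less often.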